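`Brc1ccc([S@:9]([S:8][CH3:1])=[O:5])cc1>>[CH2:1]=[S:8].Brc1ccc([S:9][OH:5])cc1`

`c1coc([S@@:9]([S:8][CH3:1])=[O:5])n1>>[CH2:1]=[S:8].c1coc([S:9][OH:5])n1`

The two reactions drawn here belong to one class: read from left to right, each is a syn elimination of a thiosulfinate over five centres, giving a thiocarbonyl compound and a sulfenic acid.

One swap separates the two: the group on S9 is a 4-bromophenyl ring in the 4-bromophenyl member and an oxazol-2-yl ring in the oxazol-2-yl member. Each reactant is a thiosulfinate. C1 is a methyl carbon, bonded to S8 and carrying H1 among its three hydrogens; S8 is bonded to S9; S9 carries O5, drawn with a double bond, and the varied ring. The 4-bromophenyl ring is a six-membered carbon ring with bromine para to the carbon on S9. The oxazol-2-yl ring has five atoms and is joined to S9 through the carbon between its oxygen and its nitrogen. The bond changes are the same in both: H1-C1 breaks, H1-O5 forms, S8-S9 breaks, S9-O5 drops to a single bond, and C1-S8 rises to a double bond. The varied ring sits directly on S9, an atom that loses its bond to S8. Products: `[CH2:1]=[S:8]`, the thiocarbonyl compound built from C1 and S8, identical for both members; and the sulfenic acids `[OH:5][S:9]c1ccc(Br)cc1` and `[OH:5][S:9]c1ncco1`, where S9 keeps its ring and O5, and O5 now carries the former H1.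

All barriers here are electronic energies from one level, B3LYP-D3(BJ)/def2-SVP; the geometries come from the gas phase for both media; either member's barrier starts from the reactant at its lowest located minimum; gaps of 1.0 kcal/mol or less are left uncalled. The 4-bromophenyl member comes to a barrier of 18.3 kcal/mol in the gas phase, the oxazol-2-yl member to one of 15.9 kcal/mol; between the two lies a gap of 2.4 kcal/mol, the oxazol-2-yl member being the lower. For the 4-bromophenyl member the barrier in a conductor-like polarizable continuum model of toluene is 18.7 kcal/mol, for the oxazol-2-yl member it is 16.7 kcal/mol; the oxazol-2-yl member's is the lower by 2.0 kcal/mol. Going from the gas phase to the conductor-like model of toluene, the barrier of the 4-bromophenyl member moves by +0.4 kcal/mol, that of the oxazol-2-yl member by +0.8 kcal/mol; the gap, the oxazol-2-yl member's barrier less the 4-bromophenyl member's, goes from -2.4 kcal/mol to -2.0 kcal/mol: a move of 0.4 kcal/mol. Among 79 counted pairs that 61 reactions of the class form, the median size of a barrier's move is 0.5 kcal/mol, that of a gap's move 0.2 kcal/mol; 0.4 kcal/mol or less is the move of eight gaps in ten; 40 of the pairs have a gap that is called in the gas phase: in the conductor-like model of toluene the order is kept in 36 of these, turned round in none and too close to call in 4; this pair is among those counted. If a further pair of this class is in question, the gap in the gas phase stands for the gap in the conductor-like model of toluene, give or take 0.4 kcal/mol in eight cases of ten; against a gap's 0.2 kcal/mol, a barrier's own median move is 0.5 kcal/mol: twice as much or more; none of these numbers says how accurate the continuum model is. The gap of this pair moves by 0.4 kcal/mol, which lies within the 0.4 kcal/mol that covers eight cases of ten; the order of the two holds, with the oxazol-2-yl member the lower in the gas phase as in the conductor-like model of toluene.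

How often such an estimate holds was counted on some computed cases of the class; for further cases it may hold less often.

The def2-SVP basis is too small for the bonds of oxidised sulfur. B3LYP-D3(BJ)/def2-SVP puts the gas-phase barriers too low: on the same geometries ωB97M-V/def2-TZVP gives 29.9 kcal/mol for the 4-bromophenyl member and 27.7 kcal/mol for the oxazol-2-yl member.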